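Bonds to make and break, read off `C[N+:7](C)([O-:4])[CH2:3][C:8]#[C:2]C1OCCO1>>C[N:7](C)[O:4][C:2](C1OCCO1)=[C:8]=[CH2:3]`: C2-O4 forms and C3-N7 breaks.

As drawn, from left to right, this step is a [2,3] shift of propargylamine N-oxides to O-allenyl hydroxylamines.

On the left, N7 carries a formal plus charge and O4 a formal minus charge. N7 has four substituents there: two methyl groups, O4 and the methylene carbon C3, with its two hydrogens. C3 is joined to C8, and C8 is joined to C2 by a triple bond. C2 has two neighbours on that side, C8 and a carbon of a ring. That ring is five-membered, made of three carbons and two oxygens, with both oxygens on the one ring carbon that bears the link to the chain.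

On the right, the drawing has no formal charges. N7 is a neutral nitrogen with three substituents, and O4 has two neighbours, N7 and C2. C2 has three neighbours on this side: O4, the ring carbon and C8. C2-C8, a triple bond on the left, is a double bond here. C8-C3 rises to a double bond, which gives C8 two double bonds, one to each neighbour. C3 ends up as a terminal methylene, with C8 as its one heavy-atom neighbour.

The comparison is of electronic energies in the gas phase; both levels are run on one set of geometries, from B3LYP-D3(BJ)/def2-SVP; by reaction energy is meant the difference between the reactant and the product, each at its lowest located minimum.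

This step's reaction energy is -22.1 kcal/mol at B3LYP-D3(BJ)/def2-SVP and -17.8 kcal/mol at B3LYP-D3(BJ)/def2-TZVP, a shift of +4.3 kcal/mol.

Within the class, over 36 counted steps, the median shift is +4.8 kcal/mol, with eight of ten between +4.1 kcal/mol and +6.2 kcal/mol; this step is among those counted and lies inside that span.

With a further step of this class in hand, the reaction energy at B3LYP-D3(BJ)/def2-TZVP is estimated as the one at B3LYP-D3(BJ)/def2-SVP plus 4.8 kcal/mol; 1.4 kcal/mol is the margin, that span's farthest reach from its median; the margin tells how well the one level can stand in for the other in this class, not how accurate either is.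

Applied to this step, the rule turns -22.1 kcal/mol into -17.3 kcal/mol (plus 4.8 kcal/mol), where B3LYP-D3(BJ)/def2-TZVP gives -17.8 kcal/mol; the two values lie 0.5 kcal/mol apart, inside the margin; the rule aside, 4.3 kcal/mol separates the value at B3LYP-D3(BJ)/def2-SVP from the value at B3LYP-D3(BJ)/def2-TZVP.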